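`C[S@:5](=[O:8])[C:7](C)(C)[CH2:3]CCC#N`

S5 carries a methyl group and the oxygen O8, and it is bonded to C7. C7 bears two methyl groups as well. Its neighbour C3 holds H3, a second hydrogen and a chain of two methylene groups that ends in a cyano group. The step as drawn is `C[S@:5](=[O:8])[C:7](C)(C)[CH2:3]CCC#N>>C[S:5][OH:8].C[C:7](C)=[CH:3]CCC#N`.

The step drawn here, read from left to right, is a sulfoxide syn elimination.

Which bonds change? The H3-O8 bond forms, H3-C3 and C7-S5 break, C3-C7 rises to a double bond, and S5-O8 drops to a single bond. S5 keeps its methyl group and its bond to O8.

How hard should that be? The forecaster reasoned that a sulfur leaving the fully substituted C7 would part from a weakened carbon-sulfur bond. It expected the substituted alkene taking shape to ease the climb further. The forecaster concluded that the barrier should sit somewhat lower for both reasons.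

And the energy of the whole step? The forecaster reasoned that the carbon-sulfur and carbon-hydrogen bonds lost would be largely repaid by the new oxygen-hydrogen bond and the carbon-carbon pi bond. It expected the substituted alkene to help as well. It concluded that the products should still end on the uphill side of the reactant.

How high is the saddle point, then? Unless something else is named, barriers are counted from the reactant at its lowest located minimum and given in electronic energy, in the gas phase, at ωB97M-V/def2-TZVP//B3LYP-D3(BJ)/def2-SVP. On that count the calculation arrives at a 34.8 kcal/mol barrier at ωB97M-V/def2-TZVP//B3LYP-D3(BJ)/def2-SVP in the gas phase, in electronic energy, above the reactant at its lowest located minimum. The blind forecast of 27.0 kcal/mol for the barrier in electronic energy above the reactant at its lowest located minimum at ωB97M-V/def2-TZVP//B3LYP-D3(BJ)/def2-SVP in the gas phase was 7.8 kcal/mol too low.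

Does the number depend on where the count begins? The path has a starting point of its own, and from it the same saddle point carries a 32.1 kcal/mol barrier at ωB97M-V/def2-TZVP//B3LYP-D3(BJ)/def2-SVP in the gas phase, in electronic energy, above the minimum at the reactant end of the path.

What happens when only the level changes? On the geometries optimised at B3LYP-D3(BJ)/def2-SVP, the saddle point's and those of the minima on both sides, the barrier in electronic energy above the reactant at its lowest located minimum in the gas phase comes to 22.6 kcal/mol at B3LYP-D3(BJ)/def2-SVP, 25.0 kcal/mol at B3LYP/6-31G(d), 28.3 kcal/mol at B3LYP-D3(BJ)/def2-TZVP, 29.7 kcal/mol at M06-2X/6-311+G(d,p) and 34.8 kcal/mol at ωB97M-V/def2-TZVP. Each of these can be set against the level that made the geometries. In electronic energy in the gas phase, the change from B3LYP-D3(BJ)/def2-SVP to B3LYP/6-31G(d)//B3LYP-D3(BJ)/def2-SVP raises the barrier, counted from the reactant at its lowest located minimum, by 2.4 kcal/mol. Next, in electronic energy in the gas phase, the change from B3LYP-D3(BJ)/def2-SVP to B3LYP-D3(BJ)/def2-TZVP//B3LYP-D3(BJ)/def2-SVP raises the barrier, counted from the reactant at its lowest located minimum, by 5.7 kcal/mol. Finally, in electronic energy in the gas phase, the change from B3LYP-D3(BJ)/def2-SVP to M06-2X/6-311+G(d,p)//B3LYP-D3(BJ)/def2-SVP raises the barrier, counted from the reactant at its lowest located minimum, by 7.1 kcal/mol.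

Where does the step lead? The path closes with a -2.7 kcal/mol reaction energy at B3LYP-D3(BJ)/def2-SVP in the gas phase, in electronic energy, between the minima at the two ends of the path. The calculation adds a 7.6 kcal/mol reaction energy at ωB97M-V/def2-TZVP//B3LYP-D3(BJ)/def2-SVP in the gas phase, in electronic energy, between the minima at the two ends of the path. The step reaches a 16.8 kcal/mol reaction energy at ωB97M-V/def2-TZVP//B3LYP-D3(BJ)/def2-SVP in the gas phase, in electronic energy, between the separate, relaxed molecules of the two sides. For the step as a whole, the blind forecast of 5.0 kcal/mol for the reaction energy in electronic energy between the separate, relaxed molecules of the two sides at ωB97M-V/def2-TZVP//B3LYP-D3(BJ)/def2-SVP in the gas phase was 11.8 kcal/mol too low.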